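The groups on the reacting atoms can be read straight off the drawing: `Clc1ccc(/[CH:9]=[S+:6]/[O-:7])cc1.C[C:1]#[C:5]C(F)(F)F>>C[C:1]1=[C:5](C(F)(F)F)[O:7][S:6][C@@H:9]1c1ccc(Cl)cc1`. The first molecule is `Clc1ccc(/[CH:9]=[S+:6]/[O-:7])cc1`. Its carbon C9 carries one hydrogen and a phenyl ring with a chlorine para to the point of attachment. C9 is double-bonded to S6, and S6 carries O7. The ring is drawn trans to O7 across that double bond. S6 has a formal positive charge and O7 a formal negative charge, and the molecule as a whole is neutral. The second molecule is `C[C:1]#[C:5]C(F)(F)F`, a chain of four carbons with a triple bond in the middle. C1 and C5 share that triple bond. C1 carries a methyl group and C5 carries a trifluoromethyl group, and neither of these two carbons has a hydrogen.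

The two molecules join at the outer ends of the three-atom unit C9, S6, O7. C9-C1 forms between the ring-bearing carbon and the methyl-bearing carbon of the triple bond, and O7-C5 forms between the oxygen and the carbon with the trifluoromethyl group. In the same step C9-S6 drops to a single bond and C1-C5 drops to a double bond. The product is `C[C:1]1=[C:5](C(F)(F)F)[O:7][S:6][C@@H:9]1c1ccc(Cl)cc1`, a ring of five atoms that runs C9, C1, C5, O7, S6 and back to C9, with no formal charges left. The methyl group stays on C1 and the trifluoromethyl group stays on C5, at the two ends of the ring's double bond, and C5 is now bonded to oxygen. Sulfur ends up with two single bonds, one to oxygen and one to C9. C9 keeps its hydrogen and its chlorophenyl ring; with C1 and S6 as its other two neighbours it is now a stereocentre, drawn as one mirror form.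

As drawn, this reaction is a 1,3-dipolar cycloaddition of a sulfine (a thiocarbonyl oxide) to an alkyne; a card of that class is counted over 39 such reactions that we have computed ourselves, each with a path that joins its two ends; all of them pair a thiocarbonyl S-oxide with a disubstituted alkyne, and vary in the group trans to the oxygen on the thiocarbonyl S-oxide's hydrogen-bearing carbon and in the group on the triple bond across from the methyl group; the same holds of this reaction, which is not one of them. The level is ωB97M-V/def2-TZVP//B3LYP-D3(BJ)/def2-SVP in the gas phase, the energies are electronic, and a barrier counts from the separated molecules. Eight of ten barriers of the card lie between 17.9 kcal/mol and 24.1 kcal/mol; the median, 21.2 kcal/mol, is the estimate for this reaction. The card's test on itself: each member is left out in turn and given the median of the others; the mean absolute error is 2.0 kcal/mol, and 49% of the estimates lie within two kcal/mol. This reaction's calculated barrier is 19.1 kcal/mol. This barrier lies inside the span in which eight of ten of the card's barriers lie. The estimate came out 2.1 kcal/mol too high, a miss about as large as the card's mean error of 2.0 kcal/mol. At the saddle point, C9-C1: between 2.16 Å and 2.31 Å in eight of ten of the card's reactions, 2.28 Å in their median, which is the estimate, 2.31 Å in the calculation, 0.03 Å apart; O7-C5: between 2.09 Å and 2.28 Å in eight of ten of the card's reactions, 2.20 Å in their median, which is the estimate, 2.05 Å in the calculation, 0.15 Å apart. Of the two forming bonds, estimate and calculation have the same one as the longer: C9-C1. By how far its bonds have changed, this is an early transition state.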